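In the nitrile oxide `Fc1ccccc1[C:8]#[N+:3][O-:7]`, C8 carries an aryl ring directly, and that ring bears a fluorine on the carbon next to the one attached to C8. C8 has no other substituent. C8-N3 is drawn as a triple bond, N3 carries a formal positive charge and O7 a formal negative charge. In the alkene `C[C:2](F)=[CH2:4]`, the two ends of the double bond differ: C2 carries a methyl group and a fluorine and has no hydrogen, while C4 is a methylene end with two hydrogens.

The reaction as drawn is `Fc1ccccc1[C:8]#[N+:3][O-:7].C[C:2](F)=[CH2:4]>>C[C@@:2]1(F)[O:7][N:3]=[C:8](c2ccccc2F)[CH2:4]1`. Reading the product against the reactants gives the connections. The methylene end C4 is attached to C8 in the product and O7 is attached to C2, so the fluorine and the methyl group sit on the ring carbon bonded to oxygen, and the fluorinated aryl group sits on the ring carbon bonded to nitrogen. The new bonds are therefore C8-C4 and O7-C2. C4-C2 drops to a single bond, and C8-N3 is drawn double in the product. No atom leaves and no hydrogen moves, and the atoms joined in each reactant remain joined in the product. Neither the aryl ring nor either carbon-fluorine bond takes part in these changes. The product is a five-membered ring of O7, N3, C8, C4 and C2, and it carries no formal charges. C2 bears four different groups in it, and the product is drawn with one configuration at that carbon. At the saddle point the reacting atoms form a ring of five atoms.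

Energies are electronic, at B3LYP-D3(BJ)/def2-SVP; the barrier is counted from the complex of the two partners; each number in a solvent rests on single points at the gas-phase geometries and is set against the gas phase; 0.5 kcal/mol or less counts as about the same. The calculation gives a barrier of 17.8 kcal/mol in the gas phase. In the conductor-like model acetonitrile lowers the barrier by 0.8 kcal/mol and toluene lowers it by 0.4 kcal/mol: the second counts as about the same as in the gas phase. In SMD acetonitrile lowers the barrier by 1.4 kcal/mol and toluene lowers it by 0.5 kcal/mol: the second counts as about the same as in the gas phase. Between the conductor-like model and SMD the barrier differs most for acetonitrile: by 0.6 kcal/mol, SMD's being the lower. Charges are IAO charges. The labelled atoms are C8, N3 and O7 of the nitrile oxide and C2 and C4 of the alkene: C8-C4 and O7-C2 form, C4-C2 drops to a single bond, and C8-N3 goes from triple as drawn to double as drawn. The labelled atoms bear about as much charge, whatever its sign, at the transition state as at the reactant end of the path. In every 100 steps computed alike whose labelled atoms bear about as much charge, signs aside, at the transition state, acetonitrile in the conductor-like model lowers the barrier in 48, raises it in 17 and leaves it about the same in 35: this step belongs to the 48 with the lower barrier; in SMD acetonitrile lowers this step's barrier.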